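`C/[CH:3]=[CH:5]/[CH:2]=[CH:6]/Cl.COC(OC)[CH:4]=[O:9]`

We start at the board with the ring of six reacting atoms, C3, C5, C2, C6, C4 and O9, and with the reaction that brings them together: `C/[CH:3]=[CH:5]/[CH:2]=[CH:6]/Cl.COC(OC)[CH:4]=[O:9]>>COC(OC)[C@H:4]1[C@H:6](Cl)[CH:2]=[CH:5][C@H:3](C)[O:9]1`. As drawn, from left to right, this step is a hetero-Diels-Alder reaction of a diene with a heterodienophile.

Let us read the drawing slowly. The diene `C/[CH:3]=[CH:5]/[CH:2]=[CH:6]/Cl` carries a methyl group on C3 and a chlorine on C6. The heterodienophile `COC([CH:4]=[O:9])OC` has C4 double-bonded to O9, and C4 also carries the dimethoxymethyl group. Two bonds form, C6-C4 and C3-O9. Inside the old diene, C2-C5 rises to a double bond. C6-C2 drops to a single bond, and C5-C3 drops to a single bond as well. C4-O9 also drops to a single bond. The transition state we are looking at is the exo one, with dimethoxymethyl as the reference group.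

Now the questions for this saddle point. How high does it stand? Does that height change when we keep the geometries and swap the method for the energy? What happens to it when a continuum medium surrounds the molecules? And where does the step end?

We need a convention before any number: unless something else is named, an energy here is an electronic energy at ωB97M-V/def2-TZVP on geometries from B3LYP-D3(BJ)/def2-SVP in the gas phase and a barrier is counted from the separated molecules. Our reference number is then an 18.7 kcal/mol barrier in electronic energy above the separated molecules at ωB97M-V/def2-TZVP//B3LYP-D3(BJ)/def2-SVP in the gas phase.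

Next we hold the geometries still and vary only the method for the energy. With the saddle point and the minima on both sides kept as optimised at B3LYP-D3(BJ)/def2-SVP, the barrier in electronic energy above the separated molecules in the gas phase comes to 11.8 kcal/mol at B3LYP-D3(BJ)/def2-SVP, 19.2 kcal/mol at M06-2X/def2-TZVP, 19.1 kcal/mol at ωB97X-D/6-311+G(d,p), 21.6 kcal/mol at ωB97X-D/def2-TZVP and 18.7 kcal/mol at ωB97M-V/def2-TZVP. Each of these values can also be set against the one from the level that made the geometries. Going from B3LYP-D3(BJ)/def2-SVP to M06-2X/def2-TZVP//B3LYP-D3(BJ)/def2-SVP, in electronic energy in the gas phase, raises the barrier, counted from the separated molecules, by 7.4 kcal/mol. Likewise, going from B3LYP-D3(BJ)/def2-SVP to ωB97X-D/6-311+G(d,p)//B3LYP-D3(BJ)/def2-SVP, in electronic energy in the gas phase, raises the barrier, counted from the separated molecules, by 7.3 kcal/mol. In the same way, going from B3LYP-D3(BJ)/def2-SVP to ωB97X-D/def2-TZVP//B3LYP-D3(BJ)/def2-SVP, in electronic energy in the gas phase, raises the barrier, counted from the separated molecules, by 9.8 kcal/mol.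

Last comes the medium around the molecules, and we have three continuum settings to put on the board. The barrier, counted from the separated molecules, rises by 1.8 kcal/mol on the way from the gas phase into a conductor-like polarizable continuum model of acetonitrile, at B3LYP-D3(BJ)/def2-SVP, in electronic energy. Next, the barrier, counted from the separated molecules, rises by 2.0 kcal/mol on the way from the gas phase into the SMD (solvation model based on density) continuum model of acetonitrile, at B3LYP-D3(BJ)/def2-SVP, in electronic energy. And in the third setting, the barrier, counted from the separated molecules, rises by 1.5 kcal/mol on the way from the gas phase into the SMD (solvation model based on density) continuum model of toluene, at B3LYP-D3(BJ)/def2-SVP, in electronic energy.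

Where does the step lead? The drawn product `COC(OC)[C@@H:4]1[O:9][C@@H:3](C)[CH:5]=[CH:2][C@H:6]1Cl` is a six-membered ring containing O9, with the chlorine on C6, the methyl group on C3 and the dimethoxymethyl group on C4. The step shows a reaction energy of -20.3 kcal/mol in electronic energy between the minima at the two ends of the path at B3LYP-D3(BJ)/def2-SVP in the gas phase. The path has a reaction energy of -24.1 kcal/mol in electronic energy between the minima at the two ends of the path at ωB97M-V/def2-TZVP//B3LYP-D3(BJ)/def2-SVP in the gas phase.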